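Nothing in the bonding changes here. The quinoxaline ring, the fluorophenyl group on its amino bridge and the benzoyl phenyl ring all stay as they are on both sides of the step. Here is the molecule: `[c:5]1([C:6](=[O:2])[NH:4][c:3]2[n:1]c3ccccc3nc2Nc2ccc(F)cc2)ccccc1` I read the labels first. N4 carries H4, C3 of the ring and the carbonyl carbon C6, and C6 carries O2 and C5 of the phenyl ring. The step is a turn around the carbon-nitrogen bond of an N-aryl amide. The moving part is C6-N4, and everything hangs from its two ends. I take all my figures from a single place. The energies and coordinates were produced by a neural network potential named OrbMol v2.

The forecaster read C6-N4 as the partial double bond of a secondary amide, held between a benzoyl group and an electron-poor quinoxaline ring, and took the start for the less favoured cis-type form, with the bulky ring crowding the benzoyl phenyl. The end form seemed clearly lower to the forecaster, since O2 there could accept a hydrogen bond from the neighbouring anilino hydrogen while H4 lay near N1, and that made the climb from the start the smaller climb. A simple secondary amide costs a good deal from its preferred form, the forecaster reasoned, but here the ring already drew on the nitrogen lone pair, the benzoyl group competed through its own conjugation with the carbonyl, and the start lay above the preferred form. Some crowding was also thought to be released at the saddle, though the saddle lacked any strong hydrogen bond and the start might keep a modest contact of its own. On that balance the forecaster committed to a barrier well under that of the simple amide. At the saddle the lone pair was expected to leave the carbonyl, N4 to pyramidalise and C6-N4 to stretch toward a single bond, with the remaining donation to the ring and the trigonal carbon holding it somewhat short of that.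

Now the calculation. The measure is gas-phase electronic energy, from the starting form. I read off a barrier of 8.0 kcal/mol. The path was followed from a single starting conformer. The guess for the barrier, 13.0 kcal/mol, came out 5.0 kcal/mol too high. The end minus the start is -0.8 kcal/mol, too little to call one the lower.

Next I follow the motion itself. In the form it leaves H4 stands on the side of O2, and in the form it reaches C3 does. The torsion O2-C6-N4-H4 is about 10° in the form it leaves, 80° at the saddle point and about -170° in the form it reaches. In the form it leaves the torsion angle O2-C6-N4-C3 is about -150°, at the saddle point -63°, in the form it reaches about -5°. At the transition state both groups on N4 lean toward O2, one on each face of the carbonyl plane.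

What happens along the axis? In the form it leaves C6-N4 is 1.39 Å, at the saddle point 1.45 Å, in the form it reaches 1.38 Å. The guess of 1.44 Å for the axis at the saddle point turned out 0.01 Å too short. At the saddle point C6-O2 is 1.20 Å; it is 1.21 Å in the form it leaves and 1.21 Å in the form it reaches.

What does the nitrogen do? In the form it leaves the total of the bond angles around N4 is 357°, at the transition state about 350°, in the form it reaches 358°.

Does the motion stay at the axis alone? The group joined through N4-C3 turns as well. In the form it leaves the departure from flat about N4-C3 is about 15°, at the saddle point about 20°, in the form it reaches about 55°. C6-C5 turns as well on the way.

Now a word on where my figures come from. The potential aims to copy ωB97M-V/def2-TZVPD. I followed a route over the top. Only one of the two ways over the top was followed.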